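Notes to self, starting at the reactant end with every bond still as drawn. The reactant is `CC1=C(N)CC(C)C1=O`, and with labels it reads `C[C:3]1=[C:1](N)C[CH:6](C)[C:4]1=O`. It is a five-membered carbon ring. Going round: C3 carries a methyl group and is double-bonded to C1; C1 carries the amino group; then comes an unlabelled methylene carbon; then C6, which carries a methyl group and a hydrogen; then the carbonyl carbon C4, which closes the ring back to C3.

The product is `C[C:3](=[C:4]=O)[C:1]1(N)C[CH:6]1C`. Here C1, the methylene carbon and C6 make a three-membered ring, and C1 still holds the amino group. C3 hangs off C1 outside that ring, keeps its methyl group, and is now double-bonded to C4, which keeps its double bond to oxygen.

Reading the two drawings against each other gives the list of changes. C6-C1 forms. C6-C4 breaks. C4-C3 rises to a double bond. C1-C3 drops to a single bond. In effect C6 lets go of the carbonyl carbon and attaches to the amino-bearing carbon, and the double bond moves along by one position. At the transition state the reacting atoms C6, C4, C3 and C1 form a ring of four atoms.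

Questions to carry along the path. How high is the top? Where on the path does the top lie? How do the C6-C1 and C6-C4 distances stand at the points I look at? Do the bonds change in one go or in separate phases?

Conventions, said once. For the energies, what follows is electronic energy at B3LYP-D3(BJ)/def2-SVP in the gas phase wherever nothing else is named, with each barrier counted from the minimum at the reactant end of the path. For the electronic bookkeeping, the charges are IAO charges and the bond orders are of Wiberg's kind, in the IAO basis.

On the question of phases, along the path the bonds change in one stage.

Now the middle of the stretch. The thing to watch is C6, which sits between its old partner C4 and its new partner C1, and both distances matter there. The calculation finds that at 50% of the stretch of the path in which the bonds change the electronic energy at B3LYP-D3(BJ)/def2-SVP in the gas phase is 75.1 kcal/mol above the minimum at the reactant end of the path, with C6-C1 at 1.99 Å (bond order 0.34), C6-C4 at 2.17 Å (0.38).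

Next, where is the top? In the computed path the transition state lies at 57% of the stretch of the path in which the bonds change. As for its character, judged by how far the bond changes have come, the transition state is central.

For the individual bonds there are midpoint markers. On the breaking side, C6-C4 reaches half of its change at 44% of the stretch of the path in which the bonds change. On the forming side, C6-C1 reaches half of its change at 59% of that stretch.

How high, then? The path's own top corresponds to a barrier of 75.7 kcal/mol in electronic energy above the minimum at the reactant end of the path at B3LYP-D3(BJ)/def2-SVP in the gas phase. A single-point energy on the same geometries yields a barrier of 77.6 kcal/mol in electronic energy above the minimum at the reactant end of the path at ωB97M-V/def2-TZVP//B3LYP-D3(BJ)/def2-SVP in the gas phase.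

Last, the product end of the stretch. What to look at now is whether the three-membered ring has its C6-C1 edge in place and how far C4 has moved away from C6. On the product side, at 98% of the stretch of the path in which the bonds change the electronic energy at B3LYP-D3(BJ)/def2-SVP in the gas phase is 61.5 kcal/mol above the minimum at the reactant end of the path, with C6-C1 at 1.59 Å (bond order 0.85), C6-C4 at 2.50 Å (0.03).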